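What sits on the reacting atoms of this step? Read it off the drawing: `C[C:1]1=[C:8](C(F)(F)F)[C@@:4]2(C(F)(F)F)[C:6](=O)[O:11][C@@H:9]1[CH:5]=[CH:2]2>>O=[C:6]=[O:11].C[c:1]1[cH:9][cH:5][cH:2][c:4](C(F)(F)F)[c:8]1C(F)(F)F`. The step drawn here, read from left to right, is a retro-Diels-Alder loss of carbon dioxide from the bicyclic adduct of a 2-pyrone and an alkyne.

Where are the two bonds that break? Both start at the bridgeheads of the reactant, C4 and C9. C4 carries a trifluoromethyl group and is joined to C2, C6 and C8. C9 carries a hydrogen and is joined to C1, C5 and O11. Three bridges of two atoms each link these bridgeheads. One is the ester bridge: C6 is its carbonyl carbon, bound to C4, and O11 is its ring oxygen, bound to C9. The second is the double bond C8-C1, with a second trifluoromethyl group on C8, next to C4, and a methyl group on C1, next to C9. The third is the double bond C2-C5, with one hydrogen on each carbon; C2 stands next to C4 and C5 next to C9.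

What changes between these atoms? C4-C6 breaks and C9-O11 breaks, and the ester bridge leaves as carbon dioxide, where O11-C6 rises to a double bond. What is new in the other product is a benzene ring through C1, C8, C4, C2, C5 and C9, with the former bridgeheads C4 and C9 now plain members of that ring.

Geometries from B3LYP-D3(BJ)/def2-SVP; on them electronic energies in the gas phase, barriers from the reactant at its lowest located minimum. This step's barrier is 16.9 kcal/mol at B3LYP-D3(BJ)/def2-SVP and 15.4 kcal/mol at B3LYP-D3(BJ)/def2-TZVP: it moves by -1.5 kcal/mol. The 357 steps of its class computed alike show -1.6 kcal/mol in the median for that change, eight of ten between -2.0 kcal/mol and -1.3 kcal/mol: this step lies inside that span. The barrier at B3LYP-D3(BJ)/def2-TZVP of a next step computed alike is estimated by its barrier at B3LYP-D3(BJ)/def2-SVP with the class's median added, give or take 0.4 kcal/mol: of the steps counted, eight of ten or more bear that out. If nothing is added, this step's barrier at B3LYP-D3(BJ)/def2-SVP is 1.5 kcal/mol off the one at B3LYP-D3(BJ)/def2-TZVP; the class's median added gives a sum of 15.3 kcal/mol, 0.1 kcal/mol away: within the allowance. This step belongs to the 357 steps counted.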